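`CCOC(=O)[C@:5]1(CC)[CH2:4][C:8](=O)[O:9]1`

Question: which groups stand on the reacting atoms of this step, and which bonds change between those atoms? An ethyl group and an ethyl ester group sit on C5, the ring carbon next to O9, in the reaction as drawn: `CCOC(=O)[C@:5]1(CC)[CH2:4][C:8](=O)[O:9]1>>CCOC(=O)[C:5](CC)=[CH2:4].O=[C:8]=[O:9]`.

As drawn, from left to right, this step is a loss of carbon dioxide from a beta-lactone ([2+2] cycloreversion to an alkene).

The reactant is a single molecule with one four-membered ring, made of three carbons and one oxygen. Going round that ring, C5 is joined to C4, C4 to C8, C8 to O9, and O9 back to C5. C5 bears no hydrogen: its four bonds run to C4, to O9, to the ethyl group and to the carbonyl carbon of the ester group, and it is the one stereocentre of the reactant. C4 is a methylene group, with its two hydrogens and its two ring bonds. C8 is the carbonyl carbon of the lactone: beside its ring bonds to C4 and O9 it carries an oxygen outside the ring by a double bond. O9 bears no substituent and links C8 to C5.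

No bond of the ethyl group or of the ester group changes in this step. Two ring bonds break: C4-C8 breaks and C5-O9 breaks. These two bonds lie on opposite sides of the ring, so the ring splits into two fragments, one holding C4 and C5, the other holding C8 and O9. The two remaining ring bonds each rise to a double bond, C4-C5 and O9-C8.

Two molecules result. One is carbon dioxide, built on C8. The other is an ester with a new carbon-carbon double bond, in which C4 is a terminal methylene and C5 is no longer a stereocentre.

B3LYP-D3(BJ)/def2-SVP for energies, geometries and harmonic frequencies alike, an ideal gas at 298.15 K and 1 atm; in this class one molecule passes through the saddle point, and barriers count from the reactant at its lowest located minimum. The Gibbs free energy of activation is the electronic barrier plus the changes in zero-point energy and thermal enthalpy, plus the entropy term, which is minus the temperature times the change in entropy. In electronic energy 34.6 kcal/mol, in free energy 31.4 kcal/mol: this reaction's correction comes to -3.2 kcal/mol. One molecule keeps its translation and nearly all its rotation: the entropy term alone comes to -1.0 kcal/mol. In the 170 reactions counted for this class the median correction is -2.9 kcal/mol, four in five from -3.4 kcal/mol to -2.3 kcal/mol; here it lies inside that range. A margin of 0.6 kcal/mol around the electronic barrier less 2.9 kcal/mol took in at least four in five of these reactions: keep it for a further reaction. For this reaction the median correction gives 31.7 kcal/mol, the computed barrier 31.4 kcal/mol: a gap of 0.3 kcal/mol, inside the margin.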